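How high is the barrier for this step? Turn to the drawing and read it before you reach for any energy.

`[CoH:3]<-1(<-[C-]#[O+])(<-[CH:4](COC(=O)c2ncc(nc2)Cl)=[CH2:5]1)(<-[P:1](c1ccccc1)(C)C)<-[C-]#[O+]>>[Co:3](<-[C-]#[O+])(<-[C-]#[O+])(<-[P:1](C)(c1ccccc1)C)[CH2:5][CH2:4]COC(=O)c1cnc(Cl)cn1`

An arrow shows a ligand atom that lends electrons to the metal, and arrows from neighbouring carbons stand together for one side-on hold. What happens here is an insertion of an alkene into a cobalt-hydrogen bond that gives the linear alkyl. What sits on the metal? In the starting complex Co3 carries dimethylphenylphosphine and two carbon monoxide ligands, together with H3 and the side-on alkene C4-C5. C4 carries a methylene arm that ends in a chloropyrazine ester, and C5 is a bare methylene. The alkene starts lined up with the bond from Co3 to H3. At the start P1 stands beside H3 on Co3, and at the end it still stands beside H3. Which contacts do you watch? C4-H3 forms, and Co3-H3 and Co3-C4 pass into an agostic contact. At the end H3 and C4 are held by Co3 in an agostic contact that is not drawn. Behind both energies and geometries stands OrbMol v2, which is a neural network potential; OrbMol v2 aims to copy ωB97M-V/def2-TZVPD, and a small network trained at that level on similar steps corrected geometries and energies alike. All three points were calculated with paired spins, as a singlet.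

The forecaster saw the drawing, the kind of step, the method and a note on the starting form, and no number. The forecaster reasoned that H3 had to migrate from cobalt to C4 while C5 stayed on the metal as a primary alkyl carbon, leaving an unsaturated product that a contact from the new carbon-hydrogen bond, or possibly an ester oxygen, stabilised. It judged that cobalt hydrides of this kind, with the alkene already lined up, insert easily, and it expected a modest barrier. It reasoned that the carbon monoxide ligands drew density from the metal and made the alkene a reasonable acceptor, while the phosphine made H3 more hydridic and added slight crowding as H3 moved away. It judged that the electron-poor ester arm made C4 somewhat receptive to hydride, though the bulk of that arm offset part of the gain. It expected a mildly downhill step, with a carbon-hydrogen bond and a metal-alkyl bond replacing a metal-hydrogen bond and the hold on the alkene, at some cost in electron count at the metal. It expected a fairly early, strongly cyclic saddle point, with Co3-H3 stretched only modestly and H3 still far from C4.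

So how high did the barrier turn out? The measure is gas-phase electronic energy, from the first minimum. The path from the start takes a climb of 1.0 kcal/mol to the saddle point. A single initial conformer stands behind the barrier. For the barrier the forecast stood at 9.0 kcal/mol, 8.0 kcal/mol too high. From the far side you face a return barrier of 6.4 kcal/mol. One barrier of the step, forward or back, lies near the method's error. Electronic energies contain no zero-point energy, and a hydrogen moves in this step. And where does the path end? Counted from the start, the final form is 5.4 kcal/mol lower. The guess for the end minus the start, -4.0 kcal/mol, came out 1.4 kcal/mol too high.

How far has the hydrogen travelled? At the top C4-H3 is 1.64 Å, at the finish 1.17 Å. The forecast of 1.68 Å for C4-H3 at the transition state proved 0.04 Å too long. Does the metal let go of it? Co3-H3 goes from 1.47 Å through 1.50 Å at the top to 1.75 Å. The guess of 1.54 Å for Co3-H3 at the transition state ended up 0.04 Å too long. What do the alkene carbons do? Co3-C4 passes from 2.18 Å at the outset to 2.12 Å at the top and to 2.22 Å at the finish. Co3-C5 is 2.07 Å at the top and 1.95 Å at the finish. C4-C5 is 1.37 Å at the outset, 1.40 Å at the top and 1.50 Å at the finish. And the phosphine? Co3-P1 stands at 2.21 Å at the top, against 2.19 Å at the outset and 2.24 Å at the finish. Now take the ring that Co3, H3, C4 and C5 form: the angle Co3-H3-C4 is 85° at the top. What stays untested? Forms with the ligands rearranged were not computed, and no other reactive group of the molecule was tested. The drawing fixed which carbon ends on cobalt, and the calculation did not choose it.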